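How much separates a chair from a boat transition state when one and the same ether rearranges to an aldehyde?

Here is the ether, with the reacting atoms numbered: `C/[CH:7]=[CH:8]/[CH2:2][O:3]/[CH:1]=[CH:9]/c1ccc(F)cc1`. Oxygen O3 carries two carbon chains. On one side sits the methylene C2, joined to C8, and C8 is double-bonded to C7, which bears a methyl group. On the other side sits C1, double-bonded to C9, and C9 bears a fluorophenyl ring. Walk from C9 through C1, O3, C2 and C8 to C7 and you have counted six atoms, with C9 and C7 at the two ends of the walk.

The reaction as drawn is `C/[CH:7]=[CH:8]/[CH2:2][O:3]/[CH:1]=[CH:9]/c1ccc(F)cc1>>C[C@H:7]([CH:8]=[CH2:2])[C@H:9](c1ccc(F)cc1)[CH:1]=[O:3]`. C9-C7 forms, and O3-C2 breaks. C1-O3 rises to a double bond, which gives the aldehyde. C2-C8 rises to a double bond, which gives a vinyl group. C9-C1 drops to a single bond, and C8-C7 drops to a single bond.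

Both paths make and break these same bonds, and they go by different names. On the chair path the six atoms lie at the saddle point roughly as in the chair form of cyclohexane, and on the boat path roughly as in its boat form. The products tell the paths apart too. The chair path ends in `[CH2:2]=[CH:8][C@@H:7](C)[C@@H:9]([CH:1]=[O:3])c1ccc(F)cc1`, the boat path in `[CH2:2]=[CH:8][C@H:7](C)[C@@H:9]([CH:1]=[O:3])c1ccc(F)cc1`. C9 has the same configuration in both, and C7 has the opposite one.

That leaves three things to ask. How far has each path moved along its bonds at the transition state? What barrier does each one have? And what differs between the two saddle points?

One note before the bonds: bond orders are Wiberg bond orders in the IAO basis, at B3LYP-D3(BJ)/def2-SVP.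

Take the chair path. Its saddle point has C9-C7 at 2.44 Å and O3-C2 at 2.03 Å at the chair transition state. On average the two forming and breaking bonds stand at 45% of their change in bond order. Which of the two bonds has moved on the furthest? At the chair transition state, O3-C2 is further along than C9-C7.

Now the boat path, starting from the same ether. Its saddle point has C9-C7 at 2.53 Å and O3-C2 at 2.09 Å at the boat transition state. On average the two forming and breaking bonds stand at 46% of their change in bond order. The same question gets its answer here too: O3-C2 is further along than C9-C7 at the boat transition state. As for where each saddle point stands between ether and aldehyde, the transition state is central in both paths.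

Next come the heights, both counted from the one ether. Unless something else is named, barriers are counted from the reactant at its lowest located minimum and given in electronic energy, in the gas phase, at ωB97M-V/def2-TZVP//B3LYP-D3(BJ)/def2-SVP. Set side by side, from the chair path to the boat path the barrier in electronic energy above the reactant at its lowest located minimum at ωB97M-V/def2-TZVP//B3LYP-D3(BJ)/def2-SVP in the gas phase goes up by 3.5 kcal/mol, from 30.4 kcal/mol to 33.9 kcal/mol. For the verdict, the chair path is favoured over the boat path, of the paths computed. Beside these stands a second pair of barriers: the barrier in electronic energy above the reactant at its lowest located minimum at B3LYP-D3(BJ)/def2-SVP in the gas phase on the boat path, 26.7 kcal/mol, is higher than that on the chair path, 24.2 kcal/mol.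

Now the two products. The reaction energy in electronic energy between the reactant and the product, each at its lowest located minimum at ωB97M-V/def2-TZVP//B3LYP-D3(BJ)/def2-SVP in the gas phase on the chair path, -14.0 kcal/mol, and that on the boat path, -14.4 kcal/mol, are about the same.

That brings us back to the saddle points themselves. For the forming bond, C9-C7 at the boat transition state, 2.53 Å, is longer than that bond at the chair transition state, 2.44 Å. For the breaking bond, O3-C2 at the boat transition state, 2.09 Å, is longer than that bond at the chair transition state, 2.03 Å. How much of the bond change has been made on each path? The mean share of their change in bond order that the two forming and breaking bonds have made at the chair transition state, 45%, and that at the boat transition state, 46%, are about the same. How evenly do the two bonds share the work? The synchronicity at the chair transition state, 0.60, is larger than that at the boat transition state, 0.53.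

Does the barrier go along with the length of the forming bond at the transition state?

In this pair the lower barrier in electronic energy above the reactant at its lowest located minimum at ωB97M-V/def2-TZVP//B3LYP-D3(BJ)/def2-SVP in the gas phase goes with the shorter C9-C7 distance at the transition state.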